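Start with what sits on the reacting atoms in `CC(=O)[C@@H:6]1[C:4](=O)[O:9][C:8]1=C(C)C>>CC(=O)[CH:6]=[C:8]=C(C)C.O=[C:4]=[O:9]`. The step drawn here, read from left to right, is a loss of carbon dioxide from a 4-alkylidene beta-lactone to an allene. C6 carries an acetyl group and one hydrogen, and it is the one stereocentre in the molecule as drawn. C8 carries an exocyclic double bond to a carbon with two methyl groups. C4 is the lactone carbonyl carbon, with its own doubly bonded oxygen, and O9 is the ring oxygen, bonded to both C4 and C8. The reactant `CC(=O)[C@@H:6]1[C:4](=O)[O:9][C:8]1=C(C)C` has a ring of four atoms, C6, C4, O9 and C8, so C6 and C8 are joined directly on one side and through C4 and O9 on the other. The drawing calls for two bonds to break: C6-C4 and O9-C8. C6-C8 rises to a double bond, and C4-O9 rises to a double bond. In the allene `CC(=O)[CH:6]=[C:8]=C(C)C`, C8 is the middle carbon, with a double bond on each side, and C6 is an alkene carbon bearing the acetyl group and its hydrogen. C4 and O9 end up in `O=[C:4]=[O:9]`, where C4 bears two doubly bonded oxygens. Electronic energies in the gas phase, barriers from the reactant at its lowest located minimum; both levels on geometries from B3LYP-D3(BJ)/def2-SVP. From B3LYP/def2-SVP to B3LYP-D3(BJ)/def2-SVP this step's barrier goes from 41.2 kcal/mol to 40.4 kcal/mol: by -0.8 kcal/mol. Over 60 steps of the class, computed alike, that change has a median of -0.8 kcal/mol; its middle eight tenths run from -1.4 kcal/mol to -0.4 kcal/mol: this step lies inside that span. What carries over to a next step computed alike is the barrier at B3LYP/def2-SVP plus the class's median, with an allowance of 0.6 kcal/mol, as an estimate of the barrier at B3LYP-D3(BJ)/def2-SVP: the sum lay that near in eight of ten or more of the steps counted. With nothing added this step's barriers at B3LYP/def2-SVP and at B3LYP-D3(BJ)/def2-SVP lie 0.8 kcal/mol apart; the class's median added gives a sum of 40.4 kcal/mol, 0.0 kcal/mol away: within the allowance. This step is itself among the 60 steps counted.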